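I start with what is drawn. The first molecule is `[CH2-:9][N+:1]#[C:2]CC`. Its C9 is a methylene end with a formal negative charge, N1 carries the positive charge, and C2 bears an ethyl group. The second molecule is `[CH2:5]=[CH:3]SCC`. Its C3 carries the ethylthio group, and C5 is an unsubstituted methylene end. In the product `CCS[C@@H:3]1[CH2:9][N:1]=[C:2](CC)[CH2:5]1` a five-membered ring has closed. C2-C5 forms. C9-C3 forms. C5-C3 drops to a single bond, and N1-C2 drops to a double bond.

How high is the climb? The forecaster reasoned that both partners are rich in electrons. It thought the sulfur group should make the alkene a poor acceptor. Yet the forecaster judged the ylide reactive enough to add to nearly any alkene, so it expected only a small penalty against an acceptor alkene. For the reaction energy, the forecaster argued that two pi bonds would be traded for two sigma bonds and a neutral imine. It expected a very strong release of energy.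

Now I need a convention: the level is ωB97M-V/def2-TZVP//B3LYP-D3(BJ)/def2-SVP in the gas phase and the energies are given in electronic energy, unless something else is named; a barrier is counted from the separated molecules. For the saddle point the calculation finds a 4.3 kcal/mol barrier in electronic energy above the separated molecules at ωB97M-V/def2-TZVP//B3LYP-D3(BJ)/def2-SVP in the gas phase. On the height, the blind forecast of 10.0 kcal/mol for the barrier in electronic energy above the separated molecules at ωB97M-V/def2-TZVP//B3LYP-D3(BJ)/def2-SVP in the gas phase came out 5.7 kcal/mol too high. The ring closure comes with a reaction energy of -77.1 kcal/mol in electronic energy between the separate, relaxed molecules of the two sides at ωB97M-V/def2-TZVP//B3LYP-D3(BJ)/def2-SVP in the gas phase. The blind forecast of -60.0 kcal/mol for the reaction energy in electronic energy between the separate, relaxed molecules of the two sides at ωB97M-V/def2-TZVP//B3LYP-D3(BJ)/def2-SVP in the gas phase came out 17.1 kcal/mol too high.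

I go on through the kinds of energy. With vibrations at rest included I get a 5.5 kcal/mol barrier in electronic energy with zero-point energy above the separated molecules at ωB97M-V/def2-TZVP//B3LYP-D3(BJ)/def2-SVP in the gas phase. Next comes a 5.0 kcal/mol barrier in enthalpy above the separated molecules at ωB97M-V/def2-TZVP//B3LYP-D3(BJ)/def2-SVP in the gas phase. Then the free energy, a 17.4 kcal/mol barrier in free energy (harmonic, 1 atm) above the separated molecules at ωB97M-V/def2-TZVP//B3LYP-D3(BJ)/def2-SVP in the gas phase. Treating the soft vibrations differently, I read an 18.5 kcal/mol barrier in free energy (low modes after Grimme, 1 atm) above the separated molecules at ωB97M-V/def2-TZVP//B3LYP-D3(BJ)/def2-SVP in the gas phase. The standard state of a free energy for dissolved species is a fixed reference concentration of each species, in place of a fixed reference pressure of a gas. With that concentration I have a 15.6 kcal/mol barrier in free energy (harmonic, 1 M) above the separated molecules at ωB97M-V/def2-TZVP//B3LYP-D3(BJ)/def2-SVP in the gas phase.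

Now the other starting point. The two partners can meet in a complex, and from there the same saddle point stands as a 9.2 kcal/mol barrier in electronic energy above the complex of the two partners at ωB97M-V/def2-TZVP//B3LYP-D3(BJ)/def2-SVP in the gas phase. In free energy it is an 11.1 kcal/mol barrier in free energy (harmonic, 1 atm) above the complex of the two partners at ωB97M-V/def2-TZVP//B3LYP-D3(BJ)/def2-SVP in the gas phase. As for the distance between the two zeros, counted from the complex of the two partners the barrier in electronic energy at B3LYP-D3(BJ)/def2-SVP in the gas phase is 6.8 kcal/mol higher than counted from the separated molecules. The depth of the complex is no sharp number here: in a double-zeta basis close partners borrow each other's basis functions, and that lowers both the complex and the transition state by a few kcal/mol against the separated molecules.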